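The furan `COC(=O)[c:5]1[cH:8][cH:3][cH:6]o1` carries a methyl ester group on C5, the ring carbon next to the ring oxygen. On the other side of that oxygen stands C6, which bears only hydrogen, and C3 and C8 complete the carbon chain C6-C3-C8-C5. The aldehyde `CC[CH:1]=[O:2]` has an ethyl group on its carbonyl carbon C1, and O2 is the carbonyl oxygen.

Which bonds must change to reach `CC[C@@H:1]1[O:2][C@@:5]2(C(=O)OC)[CH:8]=[CH:3][C@@H:6]1O2`? Two bonds form: C6-C1 is a new bond between carbons, and C5-O2 is a new bond that places a second oxygen on the carbon with the ester group. Within the furan, C6-C3 drops to a single bond, C8-C5 drops to a single bond, and C3-C8 rises to a double bond. In the aldehyde, C1-O2 drops to a single bond. The whole change, with labels, is `COC(=O)[c:5]1o[cH:6][cH:3][cH:8]1.CC[CH:1]=[O:2]>>CC[C@H:1]1[C@H:6]2O[C@:5](C(=O)OC)([CH:8]=[CH:3]2)[O:2]1`.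

What does the saddle point look like? The reacting atoms C1, O2, C5, C8, C3 and C6 form a ring of six atoms there, and the arrangement is exo. The geometry of the saddle point and those of the minima on both sides were optimised at B3LYP-D3(BJ)/def2-SVP; every other level is a single point on those structures.

How high is the barrier, and where does the product stand against the two reactants? A word on conventions comes before any energy: energies are given in electronic energy at B3LYP-D3(BJ)/def2-SVP in the gas phase, unless something else is named, and a barrier is counted from the separated molecules. For the geometry's own level the calculation finds a barrier in electronic energy above the separated molecules at B3LYP-D3(BJ)/def2-SVP in the gas phase that comes to 28.2 kcal/mol. The step ends with a 12.6 kcal/mol reaction energy in electronic energy between the separate, relaxed molecules of the two sides at B3LYP-D3(BJ)/def2-SVP in the gas phase.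

What does the next level give on the same structures? The single points yield a barrier in electronic energy above the separated molecules at M06-2X/def2-TZVP//B3LYP-D3(BJ)/def2-SVP in the gas phase that comes to 30.8 kcal/mol. Set against the starting level, in electronic energy in the gas phase, the change from B3LYP-D3(BJ)/def2-SVP to M06-2X/def2-TZVP//B3LYP-D3(BJ)/def2-SVP raises the barrier, counted from the separated molecules, by 2.6 kcal/mol. The products come out with a 9.5 kcal/mol reaction energy in electronic energy between the separate, relaxed molecules of the two sides at M06-2X/def2-TZVP//B3LYP-D3(BJ)/def2-SVP in the gas phase.

And the third level? Here the computed result is a barrier in electronic energy above the separated molecules at ωB97X-D/def2-TZVP//B3LYP-D3(BJ)/def2-SVP in the gas phase that comes to 32.2 kcal/mol, beside a 12.2 kcal/mol reaction energy in electronic energy between the separate, relaxed molecules of the two sides at ωB97X-D/def2-TZVP//B3LYP-D3(BJ)/def2-SVP in the gas phase. As for the shift, in electronic energy in the gas phase, the change from B3LYP-D3(BJ)/def2-SVP to ωB97X-D/def2-TZVP//B3LYP-D3(BJ)/def2-SVP raises the barrier, counted from the separated molecules, by 4.0 kcal/mol.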